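Question: in the step `c1cncc(S[C:1]([O:8][CH2:3][CH:9]=[CH2:7])=[S:2])c1>>c1cncc(S[C:1](=[O:8])[S:2][CH2:7][CH:9]=[CH2:3])c1`, which bonds change, and what does the calculation give for its barrier?

S2-C7 has to be made and O8-C3 has to be broken. As drawn, from left to right, this step is a [3,3] rearrangement of an O-allylic thiono compound to the S-allylic thiolo compound, drawn as one step.

In the reactant, C1 is a thiocarbonyl carbon with three neighbours: S2 by a double bond, O8 by a single bond, and a further sulfur that links it to a pyridine ring, at a ring carbon one atom removed from the ring nitrogen. O8 carries an allyl chain through C3, a methylene carbon; C3 is bonded to C9, which has one hydrogen, and C9 is double-bonded to the methylene end C7. In the product, S2 carries these three carbons through C7, and C3 is the methylene end. C1-O8 rises to a double bond. S2-C1 drops to a single bond. C3-C9 rises to a double bond. C9-C7 drops to a single bond. At the saddle point the reacting atoms form a ring of six atoms, in the chair form.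

Every barrier here is an electronic energy at B3LYP-D3(BJ)/def2-SVP; as its zero a barrier has the reactant at its lowest located minimum; a solvent model enters by single points alone, on the geometries optimised in the gas phase. This step's barrier is 25.5 kcal/mol in the gas phase and 23.4 kcal/mol in a conductor-like polarizable continuum model of acetonitrile; that makes a shift of -2.1 kcal/mol. With 367 steps of this class counted, the barrier shifts by a median of -1.6 kcal/mol, in eight of ten steps by -2.5 kcal/mol to -0.5 kcal/mol; this step belongs to those counted and lies within that span. If a further step of this class is in question, the barrier in the conductor-like model of acetonitrile is estimated as the one in the gas phase less 1.6 kcal/mol; that estimate has a margin of 1.1 kcal/mol (so far does the span reach from its median); the margin speaks of the shift alone and leaves open whether the continuum model is right; the margin of this class is larger than half of its median shift (1.1 kcal/mol against 1.6 kcal/mol): in eight of ten counted steps the barrier shifts the same way, by -2.5 kcal/mol at one end and -0.5 kcal/mol at the other. For the step at hand, 25.5 kcal/mol less 1.6 kcal/mol gives 23.9 kcal/mol, while the conductor-like model of acetonitrile gives 23.4 kcal/mol; the two lie 0.5 kcal/mol apart, inside the margin; the barrier in the gas phase, left as it is, lies 2.1 kcal/mol from the value computed in the conductor-like model of acetonitrile.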